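Start with the groups beside the reacting atoms in `CC(C)/[CH:4]=[S+:8]/[O-:7].C1COC([C:5]#[CH:2])O1>>CC(C)[C@H:4]1[S:8][O:7][C:5](C2OCCO2)=[CH:2]1`. C4 of the sulfine carries one hydrogen and an isopropyl group. S8 has two neighbours, C4 and O7, and carries no further group. As drawn, S8 bears the formal positive charge and O7 the formal negative charge. The alkyne is terminal: C2 carries one hydrogen, and C5 carries the acetal carbon of a five-membered ring. In that ring two oxygens flank the acetal carbon and two methylene groups close the loop. These oxygens are one bond from the acetal carbon and two bonds from C5, and neither is a reacting atom. As drawn, from left to right, this step is a 1,3-dipolar cycloaddition of a sulfine (a thiocarbonyl oxide) to an alkyne.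

The sulfine reacts through its two ends, C4 and O7, and the alkyne through C2 and C5. The labels pair them this way: the carbon end of the sulfine goes to the terminal alkyne carbon, and the oxygen end goes to the alkyne carbon that carries the acetal. Two bonds form, C4-C2 and O7-C5. C4-S8 drops to a single bond, and C2-C5 drops from a triple to a double bond. The product has a new five-membered ring made of C4, C2, C5, O7 and S8, and it carries no formal charges. C4 now bears its hydrogen, the isopropyl group, S8 and C2, and it is a stereocentre, drawn as one configuration. C2 bears its hydrogen, and C5 bears O7 and the acetal ring, with C2-C5 as the ring's double bond.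

Both barriers are electronic energies in the gas phase, counted from the complex of the two partners, on geometries from B3LYP-D3(BJ)/def2-SVP. The barrier of this step: 17.7 kcal/mol at B3LYP-D3(BJ)/def2-SVP; 22.0 kcal/mol at B3LYP-D3(BJ)/def2-TZVP; the move, +4.3 kcal/mol. The 45 steps of its class computed alike show +4.8 kcal/mol in the median for that change, eight of ten between +3.8 kcal/mol and +5.6 kcal/mol: this step lies inside that span. What to allow for on a next step of this class computed alike: 1.0 kcal/mol around the barrier at B3LYP-D3(BJ)/def2-SVP with the class's median added, as in eight of ten or more of these steps. This step's own sum, 22.5 kcal/mol, misses its barrier at B3LYP-D3(BJ)/def2-TZVP by 0.5 kcal/mol: within the allowance; taken as it is, the barrier at B3LYP-D3(BJ)/def2-SVP misses that at B3LYP-D3(BJ)/def2-TZVP by 4.3 kcal/mol; this step is one of the 45 steps counted.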